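I start with the drawing: `F/[CH:3]=[CH:2]/[CH:7]=[C:9](/Cl)[CH3:6]>>F[CH2:3]/[CH:2]=[CH:7]\[C:9](Cl)=[CH2:6]`. I read it atom by atom. C3 carries the fluorine and one hydrogen, and it is double-bonded to C2. C2 is joined to C7. C7 is double-bonded to C9, and C9 carries the chlorine and the methyl carbon C6. H6 sits on that methyl carbon at one end of the chain. The fluorine stands on the receiving carbon at the other end. The chlorine stands on C9, next to the carbon that gives up H6.

Now the changes, straight from the two structures. H6-C6 breaks. H6-C3 forms. C6-C9 rises to a double bond, and so does C7-C2. C9-C7 drops to a single bond, and so does C2-C3. On the right, C3 bears the fluorine and two hydrogens, and C6 is a methylene end.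

The step drawn here, read from left to right, is a [1,5]-sigmatropic hydrogen shift.

That settles what moves. Three questions are open. How high is the saddle point? What becomes of that height from one kind of energy to the next? From which minimum do I count it?

I need a convention before any energy, and I fix it now: unless something else is named, an energy here is an electronic energy at ωB97M-V/def2-TZVP on geometries from B3LYP-D3(BJ)/def2-SVP in the gas phase and a barrier is counted from the reactant at its lowest located minimum. On that footing, the calculation gives a 40.5 kcal/mol barrier at ωB97M-V/def2-TZVP//B3LYP-D3(BJ)/def2-SVP in the gas phase, in electronic energy, above the reactant at its lowest located minimum.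

That is my bare electronic number. I walk on from it, one kind of energy at a time. Zero-point energy comes next, and with it I write down a 37.8 kcal/mol barrier at ωB97M-V/def2-TZVP//B3LYP-D3(BJ)/def2-SVP in the gas phase, in electronic energy with zero-point energy, above the reactant at its lowest located minimum. Enthalpy is the next stop, where I have a 37.0 kcal/mol barrier at ωB97M-V/def2-TZVP//B3LYP-D3(BJ)/def2-SVP in the gas phase, in enthalpy, above the reactant at its lowest located minimum. Free energy comes after that, and here I get a 38.8 kcal/mol barrier at ωB97M-V/def2-TZVP//B3LYP-D3(BJ)/def2-SVP in the gas phase, in free energy (harmonic, 1 atm), above the reactant at its lowest located minimum.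

Now the soft vibrations. The treatment after Grimme gives each vibration an entropy between that of a harmonic oscillator and that of a free rotor, nearer the rotor the softer the vibration, while zero-point energy and enthalpy stay harmonic. With it, I note a 38.8 kcal/mol barrier at ωB97M-V/def2-TZVP//B3LYP-D3(BJ)/def2-SVP in the gas phase, in free energy (low modes after Grimme, 1 atm), above the reactant at its lowest located minimum.

The standard state is my last switch. For the harmonic treatment I note a 38.8 kcal/mol barrier at ωB97M-V/def2-TZVP//B3LYP-D3(BJ)/def2-SVP in the gas phase, in free energy (harmonic, 1 M), above the reactant at its lowest located minimum. For the Grimme treatment I note a 38.8 kcal/mol barrier at ωB97M-V/def2-TZVP//B3LYP-D3(BJ)/def2-SVP in the gas phase, in free energy (low modes after Grimme, 1 M), above the reactant at its lowest located minimum.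

Next, the starting point. There is one molecule here. I go back to electronic energy for this question. The minimum at the reactant end of the path is a starting point of its own. That count yields a 37.9 kcal/mol barrier at ωB97M-V/def2-TZVP//B3LYP-D3(BJ)/def2-SVP in the gas phase, in electronic energy, above the minimum at the reactant end of the path.

Last, I look at where the step leads. The path ends with a reaction energy of 3.7 kcal/mol at ωB97M-V/def2-TZVP//B3LYP-D3(BJ)/def2-SVP in the gas phase, in electronic energy, between the minima at the two ends of the path. The geometry method has a reaction energy of 5.4 kcal/mol at B3LYP-D3(BJ)/def2-SVP in the gas phase, in electronic energy, between the minima at the two ends of the path.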